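Student: What happens to the bonds in this step, and how high is the way across? `COC(=O)O[C:1]1=[CH:4][CH2:7]N(C(C)=O)[CH2:6]1>>COC(=O)O[c:1]1[cH:4][cH:7]n(C(C)=O)[cH:6]1.[H][H]`

Tutor: Begin with the bonds that have to be made and broken. H7-H6 forms, while H7-C7 breaks and C6-H6 breaks. In the drawn ring, C4-C1 drops to a single bond, C7-C4 rises to a double bond and C1-C6 rises to a double bond.

Now read the reactant, `COC(=O)O[C:1]1=[CH:4][CH2:7]N(C(C)=O)[CH2:6]1`, atom by atom. The ring has five members: C1, C4, C7, the nitrogen and C6. C1 and C4 share the one carbon-carbon double bond of the ring. C1 carries the oxygen of the methyl carbonate group, and the nitrogen carries the acetyl group. H7 is bonded to C7 and H6 to C6, and the nitrogen stands between those two carbons. C7 and C6 each carry one further hydrogen, and C4 carries one as well; all three stay where they are. The products are `COC(=O)O[c:1]1[cH:4][cH:7]n(C(C)=O)[cH:6]1`, with the acetyl group still on the nitrogen, and `[H][H]`, the dihydrogen made of H7 and H6.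

As drawn, from left to right, this step is a loss of dihydrogen from a five-membered ring (a 1,4-elimination across the ring).

The drawing names the two ends of the step and the bonds that differ between them. What lies between the two ends comes from the calculation. Two conventions come in now. Here the level is B3LYP-D3(BJ)/def2-SVP in the gas phase, energies are told in electronic energy and a barrier is measured from the minimum at the reactant end of the path, save where something else is named. The bond orders are of Wiberg's kind, in the IAO basis and the charges are IAO charges.

Look at H7, H6, C7 and C6 along the path: once 27% of the stretch of the path in which the bonds change lies behind, the electronic energy at B3LYP-D3(BJ)/def2-SVP in the gas phase has come to 56.4 kcal/mol above the minimum at the reactant end of the path; H7-H6 measures 1.24 Å (bond order 0.25), H7-C7 measures 1.43 Å (0.63), C6-H6 measures 1.41 Å (0.63).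

Where does the transition state lie on this path? 37% of the stretch of the path in which the bonds change lies before the transition state.

How high does it stand? The calculation finds a barrier of 59.5 kcal/mol in electronic energy above the minimum at the reactant end of the path at B3LYP-D3(BJ)/def2-SVP in the gas phase. Beside that figure stands a barrier of 62.4 kcal/mol in electronic energy above the minimum at the reactant end of the path at ωB97M-V/def2-TZVP//B3LYP-D3(BJ)/def2-SVP in the gas phase.

How far have the forming and breaking bonds moved at that saddle point? At the transition state the three forming and breaking bonds stand, on average, at 47% of their change in bond order; under 40% counts as early and over 60% as late, so it is central; the per cent of the stretch measures something else, the place on the way.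

Do H7-C7 and C6-H6 break one after the other, or together? Along the path H7-C7 and C6-H6 change together. At the transition state, H7-C7 and C6-H6 are about equally far along.

And what of H7-H6, the bond that forms? Along the path H7-C7 and H7-H6 change together, and along the path C6-H6 and H7-H6 change together. Along the path the bonds change in one stage.

Look once more at the same atoms, H7, H6, C7 and C6: once 90% of the stretch of the path in which the bonds change lies behind, the electronic energy at B3LYP-D3(BJ)/def2-SVP in the gas phase has come to 34.3 kcal/mol above the minimum at the reactant end of the path; H7-H6 measures 0.77 Å (bond order 0.91), H7-C7 measures 2.06 Å (0.06), C6-H6 measures 2.04 Å (0.06). At 90% of that stretch the path is not yet at its end: the energy there lies 16.9 kcal/mol above the minimum at the product end of the path. The whole step comes to a 17.4 kcal/mol reaction energy in electronic energy between the minima at the two ends of the path at B3LYP-D3(BJ)/def2-SVP in the gas phase.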